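How far is the barrier of this step corrected, which way, and what margin do I keep on a further step of its class?

Let us start from the drawing: `[H]/N=C/[N+:5](N)([O-:3])[C:4](N)=O>>[H]/N=C/[N:5](N)[O:3][C:4](N)=O`. Sorted by what happens to the bonds, this step stands with steps that start from one molecule, from a public data set, recomputed at one level, in which likewise a carbon-oxygen bond forms and a carbon-nitrogen bond breaks. Membership goes by the changing bonds and by which of them share an atom, not by what else the molecule bears; the largest member has 10 non-hydrogen atoms.

Now look at the groups around the reacting atoms. N5 carries a formal positive charge and four substituents: O3, an amino group, an iminomethyl group attached through its carbon, and C4. O3 is bonded to N5 alone and carries the formal negative charge, so the two opposite formal charges of the reactant sit on directly bonded atoms. C4 is the carbon of a carbamoyl group: it bears a carbonyl oxygen and an amino group, and its third bond is N5-C4. O3 and C4 are both attached to N5, which places them one atom apart in the reactant. Two bonds change, and both are at C4: C4-O3 forms and N5-C4 breaks. The new link in the product is C4-O3, which attaches the carbamoyl group to O3. O3 now bears single bonds to N5 and C4, N5 bears three substituents, and both atoms are formally neutral.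

The two barriers are taken from the minimum at the reactant end of the path; one level serves throughout, B3LYP-D3(BJ)/def2-SVP in the gas phase, for geometries and harmonic frequencies too; in this class one molecule passes through the saddle point. No vibration is ever at rest; what all of them keep at absolute zero is the zero-point energy, and its change enters the barrier. For this step the calculation gives 15.8 kcal/mol in electronic energy and 15.0 kcal/mol with zero-point energy: its correction is -0.8 kcal/mol. Four in five of 137 counted steps of the class show a correction from -2.7 kcal/mol to -0.9 kcal/mol, median -2.1 kcal/mol; this step's correction lies over that range. With 2.1 kcal/mol taken off, the electronic barrier met the barrier with zero-point energy within 1.2 kcal/mol in at least four of five counted steps; the same serves for a further step of the class. What the median correction gives here, 13.7 kcal/mol, misses the computed 15.0 kcal/mol by 1.3 kcal/mol: outside the margin.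

How often such an estimate holds was counted on some computed cases of the class; for further cases it may hold less often.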